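`C[C:5](=[CH2:8])[CH-:1][N+:6](C#N)=[CH2:2]`

Let us start at the board with the groups on the atoms that react. C2 is a methylene end joined by a double bond to N6, and N6 carries the cyano group and a formal positive charge. The next atom along is C1, a carbon with one hydrogen and a formal negative charge. C1 is bonded to C5, which carries a methyl group and is joined by a double bond to C8, a second methylene end. So the two methylene ends stand at the two ends of a chain of five atoms: C2, N6, C1, C5, C8.

Written out, the step is `C[C:5](=[CH2:8])[CH-:1][N+:6](C#N)=[CH2:2]>>C[C:5]1=[CH:1][N:6](C#N)[CH2:2][CH2:8]1`. The step drawn here, read from left to right, is a 1,5-electrocyclisation of a C-vinyl azomethine ylide.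

Reading the two sides, we see that C2-C8 forms and closes a ring. C1-C5 rises to a double bond, N6-C2 drops to a single bond, and C5-C8 drops to a single bond. The product is a five-membered ring with the methyl group on C5 and the cyano group on N6, and its drawing carries no formal charges.

The saddle point of this closure and the minima on both sides were optimised at B3LYP-D3(BJ)/def2-SVP in the gas phase, and every other level we use is a single point on those geometries. So we put two questions on the board. How high is the climb to the saddle point? And how far does that number differ from level to level?

What follows is electronic energy at B3LYP-D3(BJ)/def2-SVP in the gas phase, with each barrier counted from the reactant at its lowest located minimum, wherever nothing else is named. The climb from the open chain comes to a 5.2 kcal/mol barrier in electronic energy above the reactant at its lowest located minimum at B3LYP-D3(BJ)/def2-SVP in the gas phase. Now we keep the geometries and change only the level. The first single point gives a 4.7 kcal/mol barrier in electronic energy above the reactant at its lowest located minimum at B3LYP/6-31G(d)//B3LYP-D3(BJ)/def2-SVP in the gas phase. The second brings a 5.6 kcal/mol barrier in electronic energy above the reactant at its lowest located minimum at B3LYP/def2-SVP//B3LYP-D3(BJ)/def2-SVP in the gas phase. The third has a 5.0 kcal/mol barrier in electronic energy above the reactant at its lowest located minimum at ωB97X-D/6-311+G(d,p)//B3LYP-D3(BJ)/def2-SVP in the gas phase.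

Now we look across the whole step, from the open chain to the ring `CC1=CN(C#N)CC1`. The calculation finds a -56.1 kcal/mol reaction energy in electronic energy between the reactant and the product, each at its lowest located minimum at B3LYP-D3(BJ)/def2-SVP in the gas phase. On the first single point we read a -58.2 kcal/mol reaction energy in electronic energy between the reactant and the product, each at its lowest located minimum at B3LYP/6-31G(d)//B3LYP-D3(BJ)/def2-SVP in the gas phase. The second brings a -56.2 kcal/mol reaction energy in electronic energy between the reactant and the product, each at its lowest located minimum at B3LYP/def2-SVP//B3LYP-D3(BJ)/def2-SVP in the gas phase. The third has a -62.6 kcal/mol reaction energy in electronic energy between the reactant and the product, each at its lowest located minimum at ωB97X-D/6-311+G(d,p)//B3LYP-D3(BJ)/def2-SVP in the gas phase.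

We return to the barriers and lay each single point beside the geometry's own level, in the same order. For the first of them, going from B3LYP-D3(BJ)/def2-SVP to B3LYP/6-31G(d)//B3LYP-D3(BJ)/def2-SVP, in electronic energy in the gas phase, moves the barrier, counted from the reactant at its lowest located minimum, by 0.5 kcal/mol: the two values count as about the same. For the second, going from B3LYP-D3(BJ)/def2-SVP to B3LYP/def2-SVP//B3LYP-D3(BJ)/def2-SVP, in electronic energy in the gas phase, moves the barrier, counted from the reactant at its lowest located minimum, by 0.4 kcal/mol: the two values count as about the same. For the third, going from B3LYP-D3(BJ)/def2-SVP to ωB97X-D/6-311+G(d,p)//B3LYP-D3(BJ)/def2-SVP, in electronic energy in the gas phase, moves the barrier, counted from the reactant at its lowest located minimum, by 0.2 kcal/mol: the two values count as about the same.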